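Which bonds change when this ring gives off dihydrogen, as in `CO[C:8]1=[C:9](C)[CH2:4][CH:5]=[CH:7][CH2:10]1>>CO[c:8]1[c:9](C)[cH:4][cH:5][cH:7][cH:10]1.[H][H]`?

The step drawn here, read from left to right, is a loss of dihydrogen from a cyclohexa-1,4-diene to an arene.

Three bonds are drawn as changing outright: H4-H10 forms, H4-C4 breaks and C10-H10 breaks. The reactant is a six-membered ring of carbon atoms with two drawn double bonds, C9-C8 and C7-C5. C4 and C10 are its two ring methylene carbons, with H4 on C4 and H10 on C10. C4 lies between C9, which bears a methyl group, and C5, which bears one hydrogen. C10 lies between C8, which bears a methoxy group, and C7, which bears one hydrogen. The products are the hydrogen molecule and a benzene ring with the methoxy and methyl groups on neighbouring carbons, C8 and C9. In that ring C4-C9, C4-C5, C8-C10 and C10-C7 gain double-bond character, while C9-C8 and C7-C5 are drawn as arene ring bonds.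

Barriers are heights above the reactant at its lowest located minimum; every structure stays as optimised in the gas phase; a solvent model changes the energy alone; the level is B3LYP-D3(BJ)/def2-SVP throughout, and the kind of energy is electronic. In the gas phase this step's barrier is 47.6 kcal/mol; in a conductor-like polarizable continuum model of acetonitrile it is 47.1 kcal/mol: a change of -0.5 kcal/mol. Across the 117 steps counted in this class, eight of ten shifts lie from -0.5 kcal/mol to -0.1 kcal/mol, around a median of -0.3 kcal/mol; this step belongs to those counted and lies at the lower edge of that span. For a further step that belongs to this class, the barrier in the gas phase less 0.3 kcal/mol serves as the estimate of the one in the conductor-like model of acetonitrile, in most cases within 0.2 kcal/mol, the span's greatest distance from the median; what the margin covers is the shift's spread among the counted steps, not a model's error; more than half of the median shift is margin here (0.2 kcal/mol of 0.3 kcal/mol): the direction carries to a further step, the size much less so. Worked through for this step, 47.6 kcal/mol less 0.3 kcal/mol equals 47.3 kcal/mol, and the calculation in the conductor-like model of acetonitrile has 47.1 kcal/mol; the gap, 0.2 kcal/mol, lies inside the margin; had nothing been taken off, 0.5 kcal/mol would lie between the two.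

How often such an estimate holds was counted on some computed cases of the class; for further cases it may hold less often.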